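The forecaster thought on seeing `C/[CH:7]=[CH:8]\[CH:2]=[O:6].C[C:5](c1ccccc1)=[CH2:4]>>C[C@H:7]1[CH:8]=[CH:2][O:6][CH2:4][C@@:5]1(C)c1ccccc1` that the molecule with the carbonyl group would be the electron-poor component and the molecule with the phenyl group the electron-rich one.

What is drawn here? As drawn, from left to right, this step is a hetero-Diels-Alder reaction of a heterodiene with an alkene. Partner A is `C/[CH:7]=[CH:8]\[CH:2]=[O:6]`, which bears C2, O6, C7 and C8, and partner B is `[CH2:4]=[C:5](C)c1ccccc1`, which bears C4 and C5. In partner A, O6 and C7 are the two end atoms of the conjugated chain, and C7 carries a methyl group. In partner B, C4 is the methylene end, and C5 carries a methyl group and a phenyl group. Two new bonds form, C7-C5 and O6-C4, and they close a six-membered ring holding C7, C8, C2, O6, C4 and C5. C8-C2 rises to a double bond, while C7-C8, C2-O6 and C5-C4 each drop to a single bond.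

Which bond should run ahead? The forecaster reasoned that with C4 going to the oxygen a developing positive charge would sit on C5. It argued that the phenyl and methyl groups on C5 would stabilise that charge as a tertiary benzylic centre. It expected the transition state to be strongly asynchronous, with O6-C4 clearly in front and C7-C5 lagging behind. The forecaster thought that the groups on C7 and C5 would hold that carbon-carbon bond back further. It also reasoned that overlap at a carbon becoming quaternary should be weak. The forecaster inferred one distance for each bond from this contrast.

How hard should the step be? The forecaster thought that a thermal reaction of partners like these would be sluggish. It reasoned that the oxygen end would be a poor partner for making a carbon-oxygen bond in a concerted way. It argued that a count from the complex of the two partners would also include the loss of that complex's dispersion attraction. The forecaster concluded with one figure for the barrier.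

And the transition state as a whole? The forecaster concluded that it would be central, with one bond in front and the other behind.

What does the saddle point look like in the calculation? It is endo, and its reacting atoms form a ring of six atoms. Endo and exo go by the alkene's methyl group here, and not by its aryl group. The optimised structure places C7-C5 at 2.18 Å at the transition state. The forecast of 2.62 Å for C7-C5 is 0.44 Å longer than the calculated value. At the oxygen end, the same structure has O6-C4 at 1.99 Å. The forecast of 2.02 Å for O6-C4 is 0.03 Å longer than the calculated value and counts as a hit. For scale, the path ends with C7-C5 at 1.57 Å at the product end of the path and O6-C4 at 1.42 Å.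

How far have the bonds come by the transition state? The bond orders are of Wiberg's kind, in the IAO basis and the charges are IAO charges, at B3LYP-D3(BJ)/def2-SVP. The two new bonds carry a bond order of 0.40 for C7-C5 at the transition state and a bond order of 0.41 for O6-C4. The three double bonds drawn on the left stand at a bond order of 1.36 for C7-C8, a bond order of 1.44 for C2-O6 and a bond order of 1.37 for C5-C4. The central single bond of the chain in partner A carries a bond order of 1.43 for C8-C2. C7-C5 stands at 42% of its change in bond order, and O6-C4 stands at 43% of its change in bond order. The blind forecast that the transition state would be central holds: the transition state is central.

How do the two new bonds move along the path? O6-C4 and C7-C5 are about equally far along at the transition state. The transition state is thus less asynchronous than in the blind forecast, which had O6-C4 clearly in front. Along the path O6-C4 and C7-C5 change together, and the path has a single stage.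

Which frontier orbitals stand nearest across the two partners? The gap from the HOMO of partner B to the LUMO of partner A at B3LYP-D3(BJ)/def2-SVP, 4.4 eV, is smaller than the gap from the HOMO of partner A to the LUMO of partner B at B3LYP-D3(BJ)/def2-SVP, 6.0 eV.

What remains is the energy. What follows is electronic energy at ωB97M-V/def2-TZVP on geometries from B3LYP-D3(BJ)/def2-SVP in the gas phase, with each barrier counted from the complex of the two partners, wherever nothing else is named. The step as a whole comes with a -22.1 kcal/mol reaction energy at ωB97M-V/def2-TZVP//B3LYP-D3(BJ)/def2-SVP in the gas phase, in electronic energy, between the minima at the two ends of the path. Reaching the transition state takes a barrier of 37.2 kcal/mol at ωB97M-V/def2-TZVP//B3LYP-D3(BJ)/def2-SVP in the gas phase, in electronic energy, above the complex of the two partners. The blind forecast of 28.0 kcal/mol for the barrier in electronic energy above the complex of the two partners at ωB97M-V/def2-TZVP//B3LYP-D3(BJ)/def2-SVP in the gas phase lies 9.2 kcal/mol under the calculated value.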